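The reaction `COC(=O)O[C@@H]1C[C@@:2]2(C)[N:9]=[CH:5][C@@H:4]1[N:7]=[N:3]2>>COC(=O)O[C@@H]1C[C:2](C)=[N:9][CH:5]=[CH:4]1.[N:7]#[N:3]` starts from a bicyclic molecule whose two bridgeheads are the reacting carbons: C2 carries a methyl group and is joined to a methylene carbon, while C4 carries a hydrogen and is joined to the ring carbon that bears the methyl carbonate group. The step drawn here, read from left to right, is a retro-Diels-Alder loss of dinitrogen from the bicyclic adduct of an azine and an alkene. In `COC(=O)O[C@@H]1C[C@@:2]2(C)[N:9]=[CH:5][C@@H:4]1[N:7]=[N:3]2`, three two-atom bridges link C2 and C4: N3 and N7, joined by a double bond; N9 and C5, also joined by a double bond, with a hydrogen on C5; and the methylene carbon with its oxygen-bearing neighbour. Two bonds break, C2-N3 and N7-C4. N3 and N7 leave as dinitrogen, `[N:7]#[N:3]`, and N3-N7 rises to a triple bond. What remains is `COC(=O)O[C@H]1[CH:4]=[CH:5][N:9]=[C:2](C)C1`, a six-membered ring of five carbons and N9, in which C2-N9 rises to a double bond, C4-C5 rises to a double bond and C5-N9 drops to a single bond. C2 now bears its methyl group, the methylene carbon and the double bond to N9; C4 bears its hydrogen, the carbonate-bearing carbon and the double bond to C5. The geometries come from B3LYP-D3(BJ)/def2-SVP; the barriers, electronic energies in the gas phase, count from the reactant at its lowest located minimum. This step's barrier reads 8.3 kcal/mol at M06-2X/def2-TZVP and 9.7 kcal/mol at ωB97M-V/def2-TZVP, a move by +1.4 kcal/mol. For that change the class's median is +1.3 kcal/mol over 376 steps computed alike; eight of ten lie between +1.2 kcal/mol and +1.5 kcal/mol; this step lies inside that span. What carries over to a next step computed alike is the barrier at M06-2X/def2-TZVP plus the class's median, with an allowance of 0.2 kcal/mol, as an estimate of the barrier at ωB97M-V/def2-TZVP: in the class itself that held for eight of ten or more of the steps. For this step the sum of 8.3 kcal/mol and the median is 9.6 kcal/mol; the barrier at ωB97M-V/def2-TZVP is 9.7 kcal/mol, 0.1 kcal/mol away, within the allowance; without the median the distance is 1.4 kcal/mol. This step belongs to the 376 steps counted.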